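The reactant `C[C@@H]1[C@@H](C(F)(F)F)[C@H:3]2[CH:9]=[N:4][C@:2]1(C)[N:8]=[N:1]2` is bicyclic, with two bridgehead carbons, C2 and C3, linked by three bridges of two atoms each. C2 carries a methyl group and C3 a hydrogen. The ring carbon next to C2 bears another methyl group, and the ring carbon next to C3 bears the trifluoromethyl group. The two remaining bridges are the nitrogen-nitrogen double bond N8-N1 and the carbon-nitrogen double bond C9-N4.

In the step, C2-N8 and N1-C3 break, and N8-N1 rises to a triple bond as dinitrogen, `N#N`, leaves. C2-N4 and C3-C9 each rise to a double bond, while C9-N4 drops to a single bond. The organic product `CC1=NC=C[C@H](C(F)(F)F)[C@H]1C` is a six-membered ring with one nitrogen atom.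

From these structures the forecaster expected a strongly exothermic step. It reasoned that a weak nitrogen-nitrogen double bond should give way to the exceptionally stable triple bond of free dinitrogen. It expected the remaining ring to gain a conjugated arrangement. For the barrier, the forecaster reasoned that the stability of the product should lower it. It judged that two carbon-nitrogen bonds would still have to break and that the cyclic array would have to reorganise.

The first question is the height of the saddle point. For the numbers that follow, the level is ωB97M-V/def2-TZVP//B3LYP-D3(BJ)/def2-SVP in the gas phase and the energies are given in electronic energy, unless something else is named; a barrier is counted from the reactant at its lowest located minimum. On that footing the calculation gives a barrier of 10.1 kcal/mol in electronic energy above the reactant at its lowest located minimum at ωB97M-V/def2-TZVP//B3LYP-D3(BJ)/def2-SVP in the gas phase. The blind forecast of 25.0 kcal/mol for the barrier in electronic energy above the reactant at its lowest located minimum at ωB97M-V/def2-TZVP//B3LYP-D3(BJ)/def2-SVP in the gas phase was 14.9 kcal/mol too high. For the step as a whole, the computed result is a reaction energy of -35.3 kcal/mol in electronic energy between the separate, relaxed molecules of the two sides at ωB97M-V/def2-TZVP//B3LYP-D3(BJ)/def2-SVP in the gas phase. The blind forecast of -42.0 kcal/mol for the reaction energy in electronic energy between the separate, relaxed molecules of the two sides at ωB97M-V/def2-TZVP//B3LYP-D3(BJ)/def2-SVP in the gas phase was 6.7 kcal/mol too low.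

The same saddle point carries other barrier values once the kind of energy changes. The first move away from the bare electronic energy is to zero-point energy. Zero-point energy is the energy of vibration that every molecule keeps even in its lowest state. Its inclusion gives a barrier of 8.3 kcal/mol in electronic energy with zero-point energy above the reactant at its lowest located minimum at ωB97M-V/def2-TZVP//B3LYP-D3(BJ)/def2-SVP in the gas phase. Going from electronic energy to electronic energy with zero-point energy at B3LYP-D3(BJ)/def2-SVP in the gas phase lowers the barrier, counted from the reactant at its lowest located minimum, by 1.8 kcal/mol.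

Enthalpy is the next kind, with a barrier of 8.5 kcal/mol in enthalpy above the reactant at its lowest located minimum at ωB97M-V/def2-TZVP//B3LYP-D3(BJ)/def2-SVP in the gas phase. Going from electronic energy to enthalpy at B3LYP-D3(BJ)/def2-SVP in the gas phase lowers the barrier, counted from the reactant at its lowest located minimum, by 1.6 kcal/mol.

Free energy comes after it, and the harmonic treatment yields a barrier of 8.1 kcal/mol in free energy (harmonic, 1 atm) above the reactant at its lowest located minimum at ωB97M-V/def2-TZVP//B3LYP-D3(BJ)/def2-SVP in the gas phase. Going from electronic energy to free energy (harmonic, 1 atm) at B3LYP-D3(BJ)/def2-SVP in the gas phase lowers the barrier, counted from the reactant at its lowest located minimum, by 2.0 kcal/mol. Treating the low modes after Grimme gives a barrier of 8.1 kcal/mol in free energy (low modes after Grimme, 1 atm) above the reactant at its lowest located minimum at ωB97M-V/def2-TZVP//B3LYP-D3(BJ)/def2-SVP in the gas phase. Changing the standard state gives a barrier of 8.1 kcal/mol in free energy (harmonic, 1 M) above the reactant at its lowest located minimum at ωB97M-V/def2-TZVP//B3LYP-D3(BJ)/def2-SVP in the gas phase. With both changes in place, the value is a barrier of 8.1 kcal/mol in free energy (low modes after Grimme, 1 M) above the reactant at its lowest located minimum at ωB97M-V/def2-TZVP//B3LYP-D3(BJ)/def2-SVP in the gas phase.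

The remaining variable is the method applied to fixed structures: on the geometries optimised at B3LYP-D3(BJ)/def2-SVP, the saddle point's and those of the minima on both sides, the barrier in electronic energy above the reactant at its lowest located minimum in the gas phase comes to 6.8 kcal/mol at B3LYP-D3(BJ)/def2-SVP, 6.4 kcal/mol at B3LYP/6-31G(d), 8.7 kcal/mol at M06-2X/def2-TZVP, 11.5 kcal/mol at ωB97X-D/def2-SVP and 10.1 kcal/mol at ωB97M-V/def2-TZVP. Taken one by one, set against B3LYP-D3(BJ)/def2-SVP, B3LYP/6-31G(d)//B3LYP-D3(BJ)/def2-SVP moves the barrier, counted from the reactant at its lowest located minimum, by 0.4 kcal/mol, which counts as about the same, both in electronic energy in the gas phase. Next, set against B3LYP-D3(BJ)/def2-SVP, M06-2X/def2-TZVP//B3LYP-D3(BJ)/def2-SVP raises the barrier, counted from the reactant at its lowest located minimum, by 1.9 kcal/mol, both in electronic energy in the gas phase. Finally, set against B3LYP-D3(BJ)/def2-SVP, ωB97X-D/def2-SVP//B3LYP-D3(BJ)/def2-SVP raises the barrier, counted from the reactant at its lowest located minimum, by 4.7 kcal/mol, both in electronic energy in the gas phase.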